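How far along its path does the saddle point lie in `O=[N+]([O-])c1cccc(/[CH:7]=[CH:5]\[O:2][CH2:9][C:6]#[CH:1])c1>>O=[N+]([O-])c1cccc([C@H:7]([CH:1]=[C:6]=[CH2:9])[CH:5]=[O:2])c1`, and how does that compare with other steps of its kind?

Start with the bonds that have to be made and broken: C7-C1 forms and O2-C9 breaks.

As drawn, from left to right, this step is a propargyl Claisen-type [3,3]-sigmatropic rearrangement to an allene.

Now read the reactant atom by atom, from the alkyne end. C1 is the terminal carbon of the triple bond and carries one hydrogen. C6 is the inner carbon of that triple bond and carries none. C9 is a methylene carbon with two hydrogens, joined to C6 on one side and to O2 on the other. O2 is an ether oxygen, and its second neighbour is C5. C5 and C7 are the two carbons of the double bond, and each carries one hydrogen. C7 also carries the benzene ring, and the nitro group stands meta to C7 on that ring.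

So the reacting atoms make up a chain of six: C1, C6, C9, O2, C5, C7. The chain has C1 at one end and C7 at the other, and these two atoms are not bonded in the reactant. The new bond joins those two ends, and the chain is cut at its central bond, O2-C9. At the saddle point the reacting atoms form a ring of six atoms.

The other bonds of the chain change their order. C5-O2 rises to a double bond, and C5 with O2 is an aldehyde group in the product. C7-C5 drops to a single bond. C9-C6 rises to a double bond. C6-C1 goes from triple to double as drawn. C1, C6 and C9 are therefore the three carbons of the allene, with C9 as its methylene end.

No hydrogen moves: C1, C5 and C7 each keep their one hydrogen, and C9 keeps its two. The benzene ring and its nitro group keep all their bonds and stay on C7 from end to end. In the product C7 holds four different substituents: its hydrogen, the benzene ring, the aldehyde carbon C5 and the allene carbon C1.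

A bond's progress is the share made of its change in Wiberg bond order from end to end of the path; the energies, electronic, in the gas phase, at B3LYP-D3(BJ)/def2-SVP, count from the minimum at the reactant end of the path.

The step has a barrier of 28.0 kcal/mol and a reaction energy of -18.2 kcal/mol.

At the saddle point C7-C1 measures 2.36 Å (bond order 0.25) and O2-C9 measures 1.92 Å (bond order 0.43).

At the saddle point the two forming and breaking bonds have come 40% of their way on the mean; its class, 150 steps computed alike, has a median of 39%, with eight of ten from 32% to 40%: this step lies at the upper edge of that span, within a point of its end.

Of these steps the half with a reaction energy of -23.1 kcal/mol or under has its saddle points at a median of 37%, the other half at 40%: in this class the bonds have come less far at the saddle points of the more downhill steps; this step is of the less downhill half.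

Its class beside two others computed alike, in the order of their median reaction energies; each gives that median and the median of how far the bonds have come at the saddle points: 40 steps of the kind a 1,3-dipolar cycloaddition of a nitrile imine to an imine: -52.4 kcal/mol, 21%; this step's own class, 150 steps: -23.1 kcal/mol, 39%; 388 steps of the kind an azide-tetrazole ring closure: +0.9 kcal/mol, 36%.

In this step's class the bonds have come within 7 points of the class's median in eight of ten or more of the steps: so much to allow for on a next step of the class; less far the more downhill that next step is. At the more reliable ωB97M-V/def2-TZVP the median reaction energy for the azide-tetrazole ring closure would be about -5 kcal/mol in place of +0.9 kcal/mol, so over half of the steps counted for it are downhill, not uphill.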